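`C=C[C:3]#[N+:9][O-:8].CC[C:7](C(F)(F)F)=[O:4]`

Two bonds have to form, C3-O4 and O8-C7, in `C=C[C:3]#[N+:9][O-:8].CC[C:7](C(F)(F)F)=[O:4]>>C=C[C:3]1=[N:9][O:8][C@@:7](CC)(C(F)(F)F)[O:4]1`. The step drawn here, read from left to right, is a 1,3-dipolar cycloaddition of a nitrile oxide to a carbonyl group. Partner A is `C=C[C:3]#[N+:9][O-:8]`, which bears C3, O8 and N9, and partner B is `CC[C:7](=[O:4])C(F)(F)F`, which bears O4 and C7.

I read the rest off the drawing. C3-N9 drops to a double bond. O4-C7 drops to a single bond. N9-O8 is drawn single on both sides, so I leave that bond to the calculation. C3 carries a vinyl group. C7 carries an ethyl group and a trifluoromethyl group. The product has a five-membered ring.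

That settles the drawing. Now I list what is open. Does the path pass through an intermediate? What do the new bonds look like at the saddle point? Which partner gives electrons? How high is the climb, and where does it end?

I take the path itself next. The path runs in one stage.

Now the geometry. At the transition state the reacting atoms form a ring of five atoms. The optimised structure has C3-O4 at 2.00 Å and O8-C7 at 2.06 Å at the transition state, and it carries a single imaginary frequency of 404i cm-1. For scale, I set beside these C3-O4 measuring 1.37 Å at the product end of the path and O8-C7 measuring 1.43 Å.

Lengths alone leave me short of a measure, so I turn to the electrons in each bond. Charges are IAO charges and bond orders are Wiberg bond orders in the IAO basis, at B3LYP-D3(BJ)/def2-SVP. How far has each new bond come? The bond order of C3-O4 at the transition state, 0.28, and that of O8-C7, 0.32, are about the same. On average the two forming bonds stand at 30% of their change in bond order at the transition state. I check the three bonds already present, and the transition state has C3-N9 with a bond order of 2.11, O4-C7 with a bond order of 1.55 and N9-O8 with a bond order of 1.31. Where does that place the structure between the two ends? The saddle point is early.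

Which partner gives electrons? I start with the orbitals. The gap from the HOMO of partner B to the LUMO of partner A at B3LYP-D3(BJ)/def2-SVP, 6.2 eV, is larger than the gap from the HOMO of partner A to the LUMO of partner B at B3LYP-D3(BJ)/def2-SVP, 5.1 eV. Then I compare the two oxygens. O8 has a charge of -0.38 e on O8 at the reactant end of the path and a charge of -0.32 e on O8 at the transition state. O4 has a charge of -0.38 e on O4 at the reactant end of the path and a charge of -0.43 e on O4 at the transition state.

I move on to energies. Energies are given in free energy (low modes after Grimme, 1 M) at ωB97M-V/def2-TZVP//B3LYP-D3(BJ)/def2-SVP in the gas phase and a barrier is counted from the separated molecules, unless something else is named. What does it cost to bend each partner into shape? The electronic distortion energy of partner A at B3LYP-D3(BJ)/def2-SVP in the gas phase, 23.3 kcal/mol, is larger than that of partner B, 8.1 kcal/mol. What do the bent partners get back from each other? The calculation has an electronic interaction energy of -25.4 kcal/mol between the two distorted partners at the transition state at B3LYP-D3(BJ)/def2-SVP in the gas phase.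

Now the climb itself. I arrive at a 21.1 kcal/mol barrier above the separated molecules, in free energy (low modes after Grimme, 1 M) at ωB97M-V/def2-TZVP//B3LYP-D3(BJ)/def2-SVP in the gas phase. Where does the step end? It closes with a reaction energy that comes to -27.9 kcal/mol between the separate, relaxed molecules of the two sides, in free energy (low modes after Grimme, 1 M) at ωB97M-V/def2-TZVP//B3LYP-D3(BJ)/def2-SVP in the gas phase.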